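Which groups sit on the atoms that react? The step as drawn is `COC[N:4]=[N+:7]=[N-:2].O=[N+]([O-])[C:8]1=[CH:3]CCC1>>COC[N:4]1[N:7]=[N:2][C@@H:3]2CCC[C@:8]12[N+](=O)[O-]`.

As drawn, from left to right, this step is a 1,3-dipolar cycloaddition of an azide to an alkene.

What does each molecule bring? The azide is a chain of three nitrogens, N4, N7 and N2, attached through N4 to a methylene carbon, and that methylene carries a methoxy group. N7 bears a formal positive charge and N2 a formal negative one. The alkene partner is a ring of five carbons with one double bond, C8-C3. C8 bears the nitro group and a ring methylene; C3 bears one hydrogen and a ring methylene.

Which bonds change? N4-C8 forms, and N2-C3 forms. C8-C3 drops to a single bond, and N4-N7 drops to a single bond.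

What does the product look like at those atoms? A new ring closes through N4, N7, N2, C3 and C8, and it shares C8-C3 with the carbon ring. C8 now has four neighbours other than hydrogen: N4, C3, the nitrogen of the nitro group and a ring methylene. N7 and N2 carry no formal charge, and C3 and C8 are drawn as stereocentres.

Nothing was optimised in a solvent model: the gas-phase geometries are kept, and the energy in such a model is computed on them as they are; every barrier is taken from the separated molecules; one level serves throughout, B3LYP-D3(BJ)/def2-SVP, and the energies are electronic.

For this step a barrier of 8.6 kcal/mol in the gas phase stands beside one of 10.3 kcal/mol in a conductor-like polarizable continuum model of toluene: a change of +1.7 kcal/mol.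

Looking at all 759 counted steps of this class, the median of the shifts is +0.9 kcal/mol, and +0.4 kcal/mol to +1.6 kcal/mol is the span of eight in ten; this step, itself counted, lies above that span.

With a further step of the class in view, its barrier in the gas phase plus 0.9 kcal/mol stands for the one in the conductor-like model of toluene, in most cases within 0.7 kcal/mol, the span's greatest distance from the median; the margin tells how well the one medium's barrier can stand in for the other's, nothing on the continuum model's accuracy; at 0.7 kcal/mol the margin is over half of the median's 0.9 kcal/mol: the rule says which way the barrier shifts rather than how far.

For the step at hand, 8.6 kcal/mol plus 0.9 kcal/mol gives 9.5 kcal/mol; the barrier computed in the conductor-like model of toluene is 10.3 kcal/mol, and that leaves 0.8 kcal/mol, outside the margin; with nothing added the gap would be 1.7 kcal/mol.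

How often such an estimate holds was counted on some computed cases of the class; for further cases it may hold less often.

B3LYP-D3(BJ)/def2-SVP puts this step's gas-phase barrier too low: on the same geometries ωB97M-V/def2-TZVP gives 16.4 kcal/mol.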